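The forecaster in this case had the structures, the bonds that change, the level, the medium and the question put to it. Nothing from the calculation was in view: no energy, no length, no bond order. The step before it was this one: `CO[C@@:1]1(C[Si](C)(C)C)[CH:3]=[CH:9][C:8]1=O>>CO/[C:1](C[Si](C)(C)C)=[CH:3]/[CH:9]=[C:8]=O`. The step drawn here, read from left to right, is an electrocyclic ring opening of a cyclobutenone to a vinylketene.

The drawn structures settle a good deal. The reactant is a four-membered ring made of C1, C3, C9 and C8. C1 carries both the methoxy group and the trimethylsilylmethyl group, C8 is the carbonyl carbon, and C3 and C9 carry one hydrogen each and share the ring double bond. Reading from left to right, the C8-C1 bond breaks, C3-C1 rises to a double bond, C8-C9 rises to a double bond, and C9-C3 drops to a single bond. The open chain ends in C8 with its oxygen, and both groups stay on C1. The drawing does not say what any of this costs, or how the ring looks at the point of opening.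

The forecaster reasoned that the methoxy group would rotate outward as the ring opened. It argued that a lone pair of that group could feed into the breaking bond, which should lower the barrier markedly against the unsubstituted ring. The trimethylsilylmethyl group was thought to rotate inward and to ease the opening further. The forecaster reasoned from the parent ring, and it assumed that the two groups on C1 should bring the barrier down from there. It judged that the product would not lie strongly downhill, and it expected a central transition state. The breaking bond should be stretched beyond a single bond at that point, though it should not yet be severed.

The calculation locates a transition state with a single imaginary frequency of 628i cm-1. The geometry comes next, beginning with the one bond that breaks. The optimised structures have C8-C1 measuring 1.59 Å at the reactant end of the path and C8-C1 measuring 2.10 Å at the transition state. On the breaking bond, the forecast of 2.10 Å for C8-C1 is exactly the calculated value and counts as a hit.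

Distances cover one bond, whereas the electrons of the whole ring are involved, and bond orders speak to that. By bond order is meant the Wiberg bond order in the IAO basis, by charge the IAO charge, at B3LYP-D3(BJ)/def2-SVP. Bond by bond, the calculation has a C8-C1 bond order of 0.39 at the transition state. Around the rest of the ring come a C8-C9 bond order of 1.34, a C3-C1 bond order of 1.27 and a C9-C3 bond order of 1.42. C8-C1 has covered 58% of the way to its product bond order. The blind forecast that the transition state would be central holds: the transition state is central. Along the path the bonds change in one stage.

Energies enter only now, and their convention comes with them: barriers are counted from the reactant at its lowest located minimum; unless something else is named they are given in free energy (low modes after Grimme, 1 M), in the gas phase, at ωB97M-V/def2-TZVP//B3LYP-D3(BJ)/def2-SVP. What does a surrounding continuum do to the climb? Going from the gas phase to the SMD (solvation model based on density) continuum model of acetonitrile at B3LYP-D3(BJ)/def2-SVP, in electronic energy, moves the barrier, counted from the reactant at its lowest located minimum, by 0.6 kcal/mol, which counts as about the same. For the second medium, going from the gas phase to the SMD (solvation model based on density) continuum model of toluene at B3LYP-D3(BJ)/def2-SVP, in electronic energy, moves the barrier, counted from the reactant at its lowest located minimum, by 0.4 kcal/mol, which counts as about the same.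

The two ends of the drawn step can also be compared directly, ring against open chain. Between them the calculation places a reaction energy in free energy (low modes after Grimme, 1 M) between the separate, relaxed molecules of the two sides at ωB97M-V/def2-TZVP//B3LYP-D3(BJ)/def2-SVP in the gas phase that comes to -7.5 kcal/mol.

One question remains, the height of the climb itself, and here several functionals and basis sets can be read side by side on the same geometries. The barrier in free energy (low modes after Grimme, 1 M) above the reactant at its lowest located minimum in the gas phase, always with the saddle point and the minima on both sides as optimised at B3LYP-D3(BJ)/def2-SVP, comes to 22.5 kcal/mol at B3LYP-D3(BJ)/def2-SVP, 22.4 kcal/mol at B3LYP-D3(BJ)/6-31G(d), 24.6 kcal/mol at PBE0-D3(BJ)/def2-SVP, 26.0 kcal/mol at ωB97X-D/6-311+G(d,p) and 25.9 kcal/mol at ωB97M-V/def2-TZVP. The blind forecast of 24.0 kcal/mol for the barrier in free energy (low modes after Grimme, 1 M) above the reactant at its lowest located minimum at ωB97M-V/def2-TZVP//B3LYP-D3(BJ)/def2-SVP in the gas phase lies 1.9 kcal/mol under the calculated value and counts as a hit.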